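At the reactant end of the path lies `C[C:3](=[CH2:7])[C:2](c1ccc(C#N)cc1)=[N+:1]=[N-:4]`. Read along its chain, the molecule starts at the terminal nitrogen N4, which carries the formal negative charge. N4 is bonded to N1, which carries the formal positive charge, and N1 is bonded to C2, the diazo carbon. C2 holds a benzene ring with a cyano group at the para position and is joined to C3. C3 bears a methyl group and is doubly bonded to C7, a methylene end. The chain N4, N1, C2, C3, C7 thus has five atoms, with N4 and C7 at its two ends, and nothing joins these ends in the structure as drawn.

The whole step, as drawn, is `C[C:3](=[CH2:7])[C:2](c1ccc(C#N)cc1)=[N+:1]=[N-:4]>>C[C:3]1=[C:2](c2ccc(C#N)cc2)[N:1]=[N:4][CH2:7]1`. As drawn, from left to right, this step is a 1,5-electrocyclisation of a vinyldiazo compound to a 3H-pyrazole. The drawn product holds a five-membered ring, with the methyl group and the cyanophenyl ring as its substituents. Comparing the two drawings, C7-N4 forms, and it is the one new bond. C7-C3 drops to a single bond, and C3-C2 rises to a double bond. Both of these bonds meet at C3, the carbon that bears the methyl group. C2-N1 drops to a single bond, and N1-N4 is drawn double on both sides.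

The drawings leave open how the path runs, and the discussion here is confined to this one step and to what the calculation traces for it. What follows is electronic energy at B3LYP-D3(BJ)/def2-SVP in the gas phase wherever nothing else is named, with each barrier counted from the minimum at the reactant end of the path. Bond orders are Wiberg bond orders in the IAO basis.

The atoms to look at are C7 and N4, the two ends of the chain. How far apart do they stand on the path, and at what energy? 24% into the stretch of the path in which the bonds change, the electronic energy at B3LYP-D3(BJ)/def2-SVP in the gas phase stands at 18.3 kcal/mol above the minimum at the reactant end of the path; C7-N4 is 2.43 Å long (bond order 0.18). The path has a single stage.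

Where does the transition state lie? The transition state comes at 45% of the stretch of the path in which the bonds change. How high does it stand? The calculation finds a barrier in electronic energy above the minimum at the reactant end of the path at B3LYP-D3(BJ)/def2-SVP in the gas phase that comes to 22.9 kcal/mol, and beside it stands a barrier in electronic energy above the minimum at the reactant end of the path at ωB97M-V/def2-TZVP//B3LYP-D3(BJ)/def2-SVP in the gas phase that comes to 24.2 kcal/mol. How far has the bond change come at that saddle point? Judged by how far the bond change has come at the transition state, 39% (under 40% early, over 60% late), the transition state is early; the per cent of the stretch says where it lies on the way, which is another measure.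

The atoms to look at next are again C7 and N4. 50% into the stretch of the path in which the bonds change, the electronic energy at B3LYP-D3(BJ)/def2-SVP in the gas phase stands at 22.6 kcal/mol above the minimum at the reactant end of the path; C7-N4 is 2.15 Å long (bond order 0.48). The point at 50% of that stretch is not the path's end: its energy stands 34.0 kcal/mol above the minimum at the product end of the path. The calculation gives a reaction energy in electronic energy between the minima at the two ends of the path at B3LYP-D3(BJ)/def2-SVP in the gas phase that comes to -11.4 kcal/mol.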